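In `N[C:7]1=[C:5](O)C[C:8](=O)[C:2]1=O>>N[C:7](=[C:2]=O)[C@:5]1(O)C[C:8]1=O` one bond has to be made, C8-C5, and one has to be broken, C2-C8. A class means here the same pattern of bonds that form, break or change their order, between the same elements; its members are steps of two public data sets, computed anew.

Take the starting material and walk round its ring. It is a five-membered ring of carbon atoms. C7 carries the amino group and is double-bonded to C5. C5 carries the hydroxyl group, so that pair of atoms is an enol. From C5 the ring runs through an unlabelled methylene group to C8, a ketone carbon, and C8 is bonded to C2, another ketone carbon, which closes the ring at C7. The two carbonyl groups therefore stand side by side. C5 and C8 are both bonded to the methylene group and have no bond between them yet.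

In the reaction C8 swaps its bond to C2 for a bond to C5, and keeps its oxygen and its methylene group. C5 keeps its hydroxyl group and its methylene group, and C5-C7 drops to a single bond. C7 keeps its amino group, and C2-C7 rises to a double bond. C2 keeps its oxygen. At the saddle point the reacting atoms C2, C5, C7 and C8 form a ring of four atoms.

The product has a new three-membered ring of C5, C8 and the methylene carbon, with the ketone now on C8 inside that ring and four single bonds at C5. The old five-membered ring is gone, and a ketene unit, C7 and C2 with its oxygen, hangs off C5 as a side chain.

Barriers from the minimum at the reactant end of the path, in electronic energy, in the gas phase, on geometries optimised at B3LYP-D3(BJ)/def2-SVP. Between M06-2X/def2-TZVP and ωB97M-V/def2-TZVP this step's barrier moves by +1.3 kcal/mol: from 82.7 kcal/mol to 84.0 kcal/mol. Of its class 808 steps are computed alike: for them that move has a median of +0.4 kcal/mol, and eight of ten lie between -1.1 kcal/mol and +2.2 kcal/mol: this step lies inside that span. A small median move, +0.4 kcal/mol: what counts on a next step of this class computed alike is the allowance, 1.8 kcal/mol around the barrier at M06-2X/def2-TZVP with the median added: it held in eight of ten or more of these steps. On this step itself 82.7 kcal/mol with the median added gives 83.1 kcal/mol, 0.9 kcal/mol from the 84.0 kcal/mol at ωB97M-V/def2-TZVP: within that allowance; with nothing added the two barriers lie 1.3 kcal/mol apart; this step is itself among the 808 steps counted.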